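In `CC(C)[C:7](C)=[C:4]=O.CC(F)=[C:6]=[O:5]>>C/C(F)=[C:6]1/[C@:7](C)(C(C)C)[C:4](=O)[O:5]1`, a methyl group and an isopropyl group sit on C7, and the carbon next to C6 bears a methyl group and a fluorine atom. As drawn, from left to right, this step is a [2+2] cycloaddition of two ketenes to a 4-alkylidene beta-lactone (the diketene type). On the left, `C[C:7](=[C:4]=O)C(C)C` is the ketene whose cumulated chain runs from C7 through C4 to its oxygen, and `CC(F)=[C:6]=[O:5]` is the ketene whose cumulated chain ends in C6 and O5. On the right stands `C/C(F)=[C:6]1\[O:5][C:4](=O)[C@@:7]1(C)C(C)C`, a single molecule built on a four-membered ring. Two bonds are new in it. C7-C6 forms and joins the carbon bearing the isopropyl group to the central carbon of the fluorine-bearing ketene. C4-O5 forms and joins the central carbon of the isopropyl-bearing ketene to the oxygen of the fluorine-bearing ketene. No atom pair loses its bond altogether: C7-C4 drops to a single bond, and C6-O5 drops to a single bond. In the product, C4 is a carbonyl carbon, O5 is the ring oxygen, and C6 has a double bond outside the ring. C7 carries four different groups and is drawn with a defined configuration, and the double bond at C6 is drawn with a defined geometry. By reaction energy is meant the difference between the separate, relaxed molecules of the two sides; the geometries come from B3LYP-D3(BJ)/def2-SVP and stay the same at both levels; the energies are electronic, in the gas phase. At M06-2X/def2-TZVP this step's reaction energy is -45.0 kcal/mol; at ωB97M-V/def2-TZVP it is -47.2 kcal/mol: the reaction energy shifts by -2.2 kcal/mol. For this class (134 counted steps), the median shift is -1.9 kcal/mol and eight of ten fall between -2.5 kcal/mol and -1.3 kcal/mol; not among those counted, this step lies inside that span. Given a further step of the class, take 1.9 kcal/mol off the value at M06-2X/def2-TZVP, and the result estimates that step's reaction energy at ωB97M-V/def2-TZVP, give or take 0.6 kcal/mol (how far that span reaches from its median); what the margin covers is the shift's spread among the counted steps, not the error of either level. Applied to this step, the rule turns -45.0 kcal/mol into -46.9 kcal/mol (less 1.9 kcal/mol), where ωB97M-V/def2-TZVP gives -47.2 kcal/mol; the two values lie 0.3 kcal/mol apart, inside the margin.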